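`C=[C:6]=[O:7].C[Si](C)(C)[CH:3]=[C:2]=O`

Which bonds have to be made and broken between C3, C2, C6 and O7? Here is the reaction as drawn: `C=[C:6]=[O:7].C[Si](C)(C)[CH:3]=[C:2]=O>>C=[C:6]1[O:7][C:2](=O)[C@@H:3]1[Si](C)(C)C`. The step drawn here, read from left to right, is a [2+2] cycloaddition of two ketenes to a 4-alkylidene beta-lactone (the diketene type).

Now look at what meets what. One molecule, `C=[C:6]=[O:7]`, is ketene itself: a methylene carbon doubly bonded to C6, and C6 doubly bonded to O7. Beyond the two hydrogens on that methylene end, it carries no substituent. The other molecule, `C[Si](C)(C)[CH:3]=[C:2]=O`, is a ketene too, trimethylsilylketene: C3 doubly bonded to C2, and C2 doubly bonded to an oxygen that bears no label. What sits on C3? You find one hydrogen and a trimethylsilyl group, attached through its silicon atom. C2 and C6 are each the middle carbon of a ketene unit, and each has just two neighbours.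

So how many bonds form? Two, and you can name them. C3-C6 is a new carbon-carbon bond between the two molecules, and C2-O7 is a new carbon-oxygen bond between them. Does anything break? As drawn, no bond is lost outright. C3-C2 drops to a single bond, and C6-O7 drops to a single bond. Notice the pairing: the silyl-bearing carbon of one ketene joins the middle carbon of the other, and the middle carbon of the silyl ketene joins the oxygen of the parent ketene.

And what is new in the product? A four-membered ring made of C2, C3, C6 and O7. C6 now bears a methylene group outside the ring through a double bond, C2 bears its carbonyl oxygen, and C3 bears its hydrogen and the trimethylsilyl group and is drawn as a stereocentre.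

In this class two molecules meet at the saddle point; level, geometries and harmonic frequencies: B3LYP-D3(BJ)/def2-SVP; ideal gases, 298.15 K, 1 atm each; barriers count from the separated molecules. A Gibbs free energy of activation adds to the electronic barrier the changes in zero-point energy, thermal enthalpy and, times minus the temperature, entropy. The barrier goes from 23.8 kcal/mol in electronic energy to 37.9 kcal/mol in free energy: by +14.1 kcal/mol. By itself the entropy term is +13.0 kcal/mol: two molecules that moved freely are one unit at the saddle point, and that motion is now vibration. In the 272 reactions counted for this class the median correction is +14.0 kcal/mol, four in five from +13.1 kcal/mol to +14.9 kcal/mol; here it lies inside that range. For a further reaction of the class: its electronic barrier plus 14.0 kcal/mol, margin 0.9 kcal/mol: enough in at least four of five counted reactions. For this reaction the sum is 37.8 kcal/mol, the computed barrier 37.9 kcal/mol: a gap of 0.1 kcal/mol, inside the margin.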